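`COC(=O)[c:4]1o[cH:9][cH:8][cH:3]1.FC(F)[CH:5]=[O:6]`

Let us start with what is drawn. The ester group sits on C4, a ring carbon next to the furan oxygen; C9, the other carbon next to that oxygen, carries a hydrogen. On the aldehyde, the difluoromethyl group sits on the carbonyl carbon C5. On the board, then: `COC(=O)[c:4]1o[cH:9][cH:8][cH:3]1.FC(F)[CH:5]=[O:6]>>COC(=O)[C@:4]12O[C@H:9]([CH:8]=[CH:3]1)[C@H:5](C(F)F)[O:6]2`.

As drawn, from left to right, this step is a hetero-Diels-Alder reaction of a diene with a heterodienophile.

Two bonds form, C9-C5 and C4-O6. C5-O6 drops to a single bond, C8-C3 rises to a double bond, and C9-C8 and C3-C4 drop to single bonds.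

What should we make of this before any number goes up? From the structures one would expect the two fluorines to make C5 strongly electrophilic. The forecaster reasoned that the ester on C4 would reduce the electron richness of the diene. It judged the furan a reluctant diene and the carbonyl an activated but weakly reacting partner. It guessed its barrier from that pairing. The forecaster reasoned, mistakenly, that the new single bonds would only partly repay the broken carbon-oxygen pi bond; together they more than repay that bond. It expected the lost stabilization of the furan and the bicyclic framework to cut further into the gain. The cycloadduct should therefore lie below the separated molecules.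

Now we fix our terms. The setting, unless another is named: electronic energy, ωB97M-V/def2-TZVP//B3LYP-D3(BJ)/def2-SVP, the gas phase, with a barrier measured from the separated molecules.

We start with the calculation's bare number, a barrier of 20.1 kcal/mol at ωB97M-V/def2-TZVP//B3LYP-D3(BJ)/def2-SVP in the gas phase, in electronic energy, above the separated molecules.

The blind forecast of 27.0 kcal/mol for the barrier in electronic energy above the separated molecules at ωB97M-V/def2-TZVP//B3LYP-D3(BJ)/def2-SVP in the gas phase turned out 6.9 kcal/mol too high.

Let us walk through the kinds of energy, one at a time. With the vibrational ground state included, we write a barrier of 21.6 kcal/mol at ωB97M-V/def2-TZVP//B3LYP-D3(BJ)/def2-SVP in the gas phase, in electronic energy with zero-point energy, above the separated molecules. The enthalpy of activation is the heat content of the saddle point minus that of the starting molecules, with zero-point and thermal energies included. For enthalpy, the board carries a barrier of 20.8 kcal/mol at ωB97M-V/def2-TZVP//B3LYP-D3(BJ)/def2-SVP in the gas phase, in enthalpy, above the separated molecules. Free energy brings a barrier of 35.4 kcal/mol at ωB97M-V/def2-TZVP//B3LYP-D3(BJ)/def2-SVP in the gas phase, in free energy (harmonic, 1 atm), above the separated molecules. Treating the low modes after Grimme, we have a barrier of 35.9 kcal/mol at ωB97M-V/def2-TZVP//B3LYP-D3(BJ)/def2-SVP in the gas phase, in free energy (low modes after Grimme, 1 atm), above the separated molecules. The standard state comes next, and we write down a barrier of 33.5 kcal/mol at ωB97M-V/def2-TZVP//B3LYP-D3(BJ)/def2-SVP in the gas phase, in free energy (harmonic, 1 M), above the separated molecules. Low modes after Grimme on that same standard state give a barrier of 34.0 kcal/mol at ωB97M-V/def2-TZVP//B3LYP-D3(BJ)/def2-SVP in the gas phase, in free energy (low modes after Grimme, 1 M), above the separated molecules.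

So far we have counted from the separated molecules. The two partners also form a complex, a starting point of its own. Counted from there, the calculation has a barrier of 24.0 kcal/mol at ωB97M-V/def2-TZVP//B3LYP-D3(BJ)/def2-SVP in the gas phase, in electronic energy, above the complex of the two partners. In free energy, the same zero gives a barrier of 30.0 kcal/mol at ωB97M-V/def2-TZVP//B3LYP-D3(BJ)/def2-SVP in the gas phase, in free energy (harmonic, 1 M), above the complex of the two partners.

Where does the step lead? The two sides differ by a reaction energy of 0.7 kcal/mol at ωB97M-V/def2-TZVP//B3LYP-D3(BJ)/def2-SVP in the gas phase, in electronic energy, between the separate, relaxed molecules of the two sides.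

The blind forecast of -6.0 kcal/mol for the reaction energy in electronic energy between the separate, relaxed molecules of the two sides at ωB97M-V/def2-TZVP//B3LYP-D3(BJ)/def2-SVP in the gas phase turned out 6.7 kcal/mol too low.

The path itself shows a reaction energy of 4.7 kcal/mol at ωB97M-V/def2-TZVP//B3LYP-D3(BJ)/def2-SVP in the gas phase, in electronic energy, between the minima at the two ends of the path.

The same path also carries a reaction energy of 12.0 kcal/mol at B3LYP-D3(BJ)/def2-SVP in the gas phase, in electronic energy, between the minima at the two ends of the path.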